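Start with the groups that sit on the atoms that react, and read them off the reaction as drawn: `[BH3-:4][NH3+:6].N#Cc1ccc([C:8](C2CC2)=[O:2])cc1>>[BH2:4][NH2:6].N#Cc1ccc([C@@H:8](C2CC2)[OH:2])cc1`. As drawn, from left to right, this step is a transfer of two hydrogens from an amine borane to a carbonyl group.

What do you find on the left? In the amine borane, B4 carries three hydrogens, H4 among them, and a formal negative charge. N6 carries three hydrogens as well, H6 among them, and a formal positive charge. The other molecule is a ketone. Its carbonyl carbon C8 is double-bonded to O2 and bears a cyclopropyl group and a benzene ring, and you find a cyano group on that ring, para to C8.

Where does each hydrogen go? Trace the labels. B4-H4 breaks and H4-C8 forms: H4 passes from boron to carbon. H6-N6 breaks and H6-O2 forms: H6 passes from nitrogen to oxygen. That makes two bonds formed and two broken.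

What becomes of the carbonyl group? C8-O2 drops to a single bond, and O2 is now the oxygen of a hydroxyl group on C8. C8 bears four different groups on the right, the former H4, that hydroxyl group, the cyclopropyl group and the benzene ring, and you see it drawn as a stereocentre with one configuration. And the boron partner? B4 and N6 each carry two hydrogens there, and you see neither atom with a formal charge.

Every barrier here is an electronic energy at B3LYP-D3(BJ)/def2-SVP; nothing was optimised in a solvent model: the gas-phase geometries are kept, and the energy in such a model is computed on them as they are; every barrier is taken from the separated molecules. This step has a barrier of 2.2 kcal/mol in the gas phase and one of 7.4 kcal/mol in a conductor-like polarizable continuum model of toluene; that makes a shift of +5.2 kcal/mol. Across the 62 steps counted in this class, the median of the shifts is +5.3 kcal/mol, and +4.6 kcal/mol to +5.9 kcal/mol is the span of eight in ten; this step is one of the counted; it lies within that span. For a further step that belongs to this class, the barrier in the gas phase plus 5.3 kcal/mol serves as the estimate of the one in the conductor-like model of toluene; the margin that goes with the estimate is 0.7 kcal/mol (so far does the span reach from its median); the margin speaks of the shift alone and leaves open whether the continuum model is right. This step's barrier by the rule is 2.2 kcal/mol plus 5.3 kcal/mol, which is 7.5 kcal/mol, beside 7.4 kcal/mol computed in the conductor-like model of toluene, a distance of 0.1 kcal/mol, inside the margin; without the 5.3 kcal/mol of the rule the gap is 5.2 kcal/mol.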